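Here is the step I am stuck on: `C[Si](C)(C)O[C:2](=[CH2:7])[CH2:3][S:5][C:4]#[N:1]>>C[Si](C)(C)O[C:2]([CH2:7][N:1]=[C:4]=[S:5])=[CH2:3]`. Which bonds change, and how high is the barrier?

Start with the groups on the left-hand structure. C2 carries the oxygen of the trimethylsilyl ether, and that oxygen, its silicon and the three methyl groups appear unchanged on the right-hand side. C2 is also joined to two carbons, C7 and C3. C7 is the methylene end of the carbon-carbon double bond and bears nothing but hydrogens. C3 is a methylene carbon on the other side of C2, and it bears the sulfur, S5. S5 is joined to C4, the carbon of the cyano group, and N1 is the nitrogen at the end of that group.

Now walk along the chain: N1, C4, S5, C3, C2, C7. That is six atoms in a row, with a triple bond at one end, a double bond at the other and three single bonds between them. The two end atoms, N1 and C7, are the ones to watch.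

Turn to the right-hand structure. N1 is bound to C7 there, so N1-C7 forms. S5 has lost its link to C3, so S5-C3 breaks. That makes one bond formed and one broken, and the other four bonds of the chain change order. C3 is now a methylene end of a double bond: C3-C2 rises to a double bond, and C2-C7 drops to a single bond. In the group that has travelled, C4-S5 rises to a double bond and N1-C4 drops to a double bond. So a cyano group held through sulfur has become an isothiocyanate group held through nitrogen, and the silyl ether stays on C2 throughout. All of this happens in the same step, and at the saddle point the reacting atoms form a ring of six atoms.

Each number in a solvent rests on single points at the gas-phase geometries, in electronic energy at B3LYP-D3(BJ)/def2-SVP, and is set against the gas phase; the barrier is counted from the minimum at the reactant end of the path; up to 0.5 kcal/mol counts as about the same. For this step the calculation finds a barrier of 19.6 kcal/mol in the gas phase. In acetonitrile the conductor-like model raises the barrier by 1.0 kcal/mol and SMD lowers it by 0.2 kcal/mol: the second counts as about the same as in the gas phase. In toluene the conductor-like model raises the barrier by 0.5 kcal/mol and SMD lowers it by 0.6 kcal/mol: the first counts as about the same as in the gas phase. Acetonitrile and toluene leave the barrier about where the other does, 0.5 kcal/mol apart, both in the conductor-like model. By charge is meant the IAO charge. The labelled atoms are the six of the chain as drawn, N1, C4, S5, C3, C2 and C7: N1-C7 forms, S5-C3 breaks, C4-S5 and C3-C2 rise to double bonds, C2-C7 drops to a single bond and N1-C4 drops to a double bond. At the transition state the labelled atoms bear 0.43 e less charge, signs aside, than at the reactant end of the path. Take 100 steps computed alike whose labelled atoms bear over 0.10 e less charge, signs aside, at the transition state: acetonitrile in the conductor-like model lowers the barrier in 31 of them, leaves it about the same in 36 and raises it in 33; this step is among the 33 with the higher barrier; in SMD acetonitrile leaves this step's barrier about the same. With the geometries unchanged, a better level, ωB97M-V/def2-TZVP, gives this step a gas-phase barrier of 29.3 kcal/mol.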